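Bonds to make and break in `CC(C)[C:5](=[CH2:6])[N-:4][N+:2]#[C:1]c1ccccc1>>CC(C)[C:5]1=[N:4][N:2]=[C:1](c2ccccc2)[CH2:6]1`: C1-C6 forms, and no pair of bonded atoms comes apart. In the same step C5-C6 drops to a single bond, N4-C5 rises to a double bond, and C1-N2 goes from triple to double as drawn. The reactant is one open chain with two formal charges on neighbouring nitrogens, positive on N2 and negative on N4. Reading along the chain, C1 is one end: it bears a phenyl group and holds its triple bond to N2. N2 is singly bonded to N4, and N4 sits on C5. C5 carries an isopropyl group and its double bond to C6. C6 is the other end of the chain, a methylene end with two hydrogens and no other group on it. The two chain ends are the atoms that meet, with N2, N4 and C5 lying between them. The product is a neutral five-membered ring with two adjacent nitrogens in it. In that ring C6 is a methylene joined to C1 and C5, and C1 keeps its phenyl group next to the new bond.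

A card (the numbers of one class's reactions, counted together) of this reaction's class rests on 34 reactions that we have computed ourselves; each is, as drawn, a 1,5-electrocyclisation of an N-vinyl nitrile imine; these reactions all start from an N-vinyl nitrile imine with phenyl on the nitrile carbon and a group on the vinyl carbon that bears nitrogen. At ωB97M-V/def2-TZVP//B3LYP-D3(BJ)/def2-SVP in the gas phase, all energies are electronic; a barrier counts from the minimum at the reactant end of the path. Eight of ten barriers of the card lie between 11.8 kcal/mol and 14.4 kcal/mol; the median is 13.3 kcal/mol. Tried on its own members, each left out in turn, the median of the others misses the calculated barrier by 0.8 kcal/mol on the mean; 91% of these estimates lie within two kcal/mol. The card's estimate for this reaction, made without it, comes to 13.3 kcal/mol. The barrier that the calculation finds for this reaction is 13.5 kcal/mol. This barrier lies inside the span in which eight of ten of the card's barriers lie. 0.2 kcal/mol too low: so the estimate came out, a miss smaller than the card's mean error of 0.8 kcal/mol. At the saddle point, eight of ten of the card's reactions show C1-C6 at 2.39 Å to 2.45 Å; estimate 2.42 Å, calculation 2.39 Å.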